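The hydrogen member: `Brc1ccc(-[c:11]2[n:4][n:3][cH:7][n:9][n:2]2)cc1.[CH:1]#[CH:5]>>Brc1ccc([C@@:11]23[N:4]=[N:3][C@@H:7]([N:9]=[N:2]2)[CH:5]=[CH:1]3)cc1`. The methyl member: `Brc1ccc(-[c:11]2[n:4][n:3][cH:7][n:9][n:2]2)cc1.C[C:1]#[CH:5]>>C[C:1]1=[CH:5][C@@H:7]2[N:3]=[N:4][C@@:11]1(c1ccc(Br)cc1)[N:2]=[N:9]2`.

Read from left to right, both reactions drawn here are of one class: each is a Diels-Alder reaction of an azine with an alkyne.

The single change between the two structures is the group on C1 of the alkyne: a hydrogen atom in the hydrogen member, a methyl group in the methyl member. The alkyne is ethyne in the hydrogen member and propyne in the methyl member, and C5 carries a hydrogen atom in both. The azine partner is the same molecule in both reactions. Its six-membered ring holds four nitrogen atoms and two carbon atoms. The two ring carbons stand opposite each other: C11, bonded to N2 and N4, carries a para-bromophenyl group, and C7, bonded to N3 and N9, carries a hydrogen atom. In both members C11-C1 and C7-C5 form, two new bonds, and no bond breaks as drawn. C1-C5 drops to a double bond. C11-N2, C11-N4, N9-C7 and N3-C7 each drop to a single bond, while N2-N9 and N4-N3 each rise to a double bond. The methyl group stands directly on a reacting atom: C1 is the alkyne carbon that bonds to the aryl-bearing C11. Each product is a bicyclic adduct with C11 and C7 as bridgeheads, linked by three two-atom bridges: N4 and N3, N2 and N9, C1 and C5.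

The two barriers have the same kind of zero: the separated molecules; the numbers compared are electronic energies in the gas phase; at 1.0 kcal/mol or less a gap counts as too close to call; the energies at both levels rest on the geometries optimised at B3LYP-D3(BJ)/def2-SVP. The barriers at B3LYP-D3(BJ)/def2-SVP are 14.4 kcal/mol for the hydrogen member and 13.1 kcal/mol for the methyl member, a gap of 1.3 kcal/mol with the methyl member as the lower. For the hydrogen member the barrier at ωB97M-V/def2-TZVP is 17.4 kcal/mol, for the methyl member it is 17.6 kcal/mol: the two lie 0.2 kcal/mol apart, too close to call. The change from B3LYP-D3(BJ)/def2-SVP to ωB97M-V/def2-TZVP moves the hydrogen member's barrier by +3.0 kcal/mol and the methyl member's by +4.5 kcal/mol; the methyl member's barrier less the hydrogen member's makes a gap of -1.3 kcal/mol before the change and of +0.2 kcal/mol after, a move of 1.5 kcal/mol. Taking the counted pairs of the class together, 150 pairs of 119 reactions, by size, the median move is 4.1 kcal/mol for a barrier and 0.5 kcal/mol for a gap, and eight gaps of ten move by 1.2 kcal/mol or less; taken over the 74 pairs whose gap is called at B3LYP-D3(BJ)/def2-SVP: the same order at ωB97M-V/def2-TZVP in 60, the other order in none, too close to call in 14; the class's count takes in this pair too. If a further pair of this class is in question, carry the gap over from B3LYP-D3(BJ)/def2-SVP to ωB97M-V/def2-TZVP unchanged and allow 1.2 kcal/mol, which covers eight cases of ten; a barrier by itself moves by 4.1 kcal/mol in the median, at least twice as far as a gap (0.5 kcal/mol); how true either level is lies outside these numbers. This pair's own move of the gap, 1.5 kcal/mol, lies beyond the 1.2 kcal/mol that covers eight cases of ten; and the order that is called at B3LYP-D3(BJ)/def2-SVP cannot be called at ωB97M-V/def2-TZVP.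

How often such an estimate holds was counted on some computed cases of the class; for further cases it may hold less often.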